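Which bonds have to be made and broken, atom by atom, in `C[C:2]#[N+:7][C-:5](c1cccc(F)c1)[CH:3]=[CH2:9]>>C[C:2]1=[N:7][C:5](c2cccc(F)c2)=[CH:3][CH2:9]1`? The new bond is C2-C9, and as drawn it is the only bond that forms. No bond breaks outright: the other changes are changes of bond order between atoms that stay joined.

As drawn, from left to right, this step is a 1,5-electrocyclisation of a C-vinyl nitrile ylide.

What is the reactant? In `[CH2:9]=[CH:3][C-:5]([N+:7]#[C:2]C)c1cccc(F)c1` the reacting atoms make an open chain of five, linked in the order C2, N7, C5, C3, C9. C2 and N7 are joined by a triple bond. N7 carries a formal positive charge and C5 a formal negative charge. C5 is joined by single bonds to N7 and to C3, and C3 and C9 share a double bond. The two ends of the chain, C2 and C9, are not bonded to each other.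

What is the product? In `C[C:2]1=[N:7][C:5](c2cccc(F)c2)=[CH:3][CH2:9]1` no atom carries a formal charge. The molecule holds a ring of five members, four carbons and one nitrogen. Going round this ring from C2, the path runs through N7, C5, C3 and C9, and the new bond C2-C9 closes it.

How do the drawn bonds differ between the two ends? C3-C9 drops to a single bond. C5-C3 rises to a double bond. C2-N7 is a triple bond in the reactant and a double bond in the product. C5-N7 is drawn as a single bond on both sides, and the two formal charges are gone from the product.

Which groups sit on the reacting atoms? C2 bears a methyl group, and it keeps this group in the ring. C5 bears an aryl group, a phenyl ring with a fluorine in the meta position, which stays on C5 in the product. C3 bears one hydrogen and is the link between C5 and the methylene end, C9, which bears two hydrogens. N7 bears no substituent: its only neighbours are C2 and C5, on both sides of the arrow.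

Does any hydrogen move? None does. C3 has one hydrogen in both structures, and C9 has two in both.

Energies are electronic, at B3LYP-D3(BJ)/def2-SVP in the gas phase, counted from the minimum at the reactant end of the path; how far a bond has come means the share made of its change in Wiberg bond order between the path's two ends. 11.5 kcal/mol is the barrier, -42.9 kcal/mol the reaction energy. At the saddle point C2-C9 measures 2.42 Å (bond order 0.31). 24%: so far the forming bond has come at the saddle point; over 66 steps of the class, computed alike, the median is 25%, and the middle eight tenths run from 24% to 25%: this step lies at the lower edge of that span, within a point of its end. Cut in two at their median reaction energy, -42.9 kcal/mol, these steps stand so: the more downhill half has its saddle points at a median of 24%, the other half at 25%: within a point of each other: in this class the two halves do not part; this step is of the more downhill half. Beside two other classes computed alike, from the most downhill on, each with its median reaction energy and the median of how far the bonds have come at its saddle points: this step's own class, 66 steps: -42.9 kcal/mol, 25%; 53 steps of the kind a [2+2] cycloaddition of a ketene with an alkene to a cyclobutanone: -28.4 kcal/mol, 41%; 624 steps of the kind a [1,5]-sigmatropic hydrogen shift: -1.7 kcal/mol, 49%. Eight of ten or more of the steps of this step's class keep within one point of its median; allow for as much on a next step of the class. With the geometries unchanged, a better level, ωB97M-V/def2-TZVP, gives this step a reaction energy of -52.1 kcal/mol. At ωB97M-V/def2-TZVP the median reaction energy for this step's class would be about -51 kcal/mol in place of -42.9 kcal/mol.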